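Start with the bonds in `[CH:2]#[N+:8][S-:7].C[C:5](C)=[CH:6]c1ccoc1>>C[C:5]1(C)[CH:2]=[N:8][S:7][C@H:6]1c1ccoc1`: C2-C5 and S7-C6 have to be made. C5-C6 drops to a single bond, and C2-N8 drops to a double bond. As drawn, from left to right, this step is a 1,3-dipolar cycloaddition of a nitrile sulfide to an alkene. Partner A is `[CH:2]#[N+:8][S-:7]`, which bears C2, S7 and N8, and partner B is `C[C:5](C)=[CH:6]c1ccoc1`, which bears C5 and C6.

Now read the drawing with me. N8 stands between C2 and S7, so C2 and S7 are the two ends of that chain. C5 and C6 are the two carbons of the alkene double bond, so each end of the chain meets one alkene carbon. You can see that C2 carries one hydrogen, C5 carries two methyl groups, and C6 carries one hydrogen and the furan ring. The drawn product holds a new five-membered ring.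

What do you need to ask, then? How long are the new bonds at the transition state, how far has each come, and which partner gives electrons? Take the lengths. The optimised saddle point, which has a single imaginary frequency of 358i cm-1, shows C2-C5 at 2.19 Å and S7-C6 at 2.99 Å at the transition state. In the finished ring you find C2-C5 measuring 1.52 Å at the product end of the path and S7-C6 measuring 1.87 Å.

How far has each bond come? For that you need bond orders, and by bond order is meant the Wiberg bond order in the IAO basis, by charge the IAO charge, at B3LYP-D3(BJ)/def2-SVP. The saddle point has a bond order of 0.29 for C2-C5 at the transition state and a bond order of 0.19 for S7-C6. In terms of progress, C2-C5 has made 30% of its change in bond order, and S7-C6 has made 20% of its change in bond order. Along the path S7-C6 lags behind C2-C5, and along the path the bonds change in one stage. What about the two bonds that are losing order? The same structure has a bond order of 2.22 for C2-N8 at the transition state and a bond order of 1.54 for C5-C6. Where does this point lie between the two ends? On average the two forming bonds stand at 25% of their change in bond order, and the transition state is early.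

Which partner gives electrons? At the saddle point, partner B has given up 0.06 e of charge at the transition state, and partner A has taken up 0.06 e of charge at the transition state. For the frontier orbitals, the gap from the HOMO of partner A to the LUMO of partner B at B3LYP-D3(BJ)/def2-SVP, 5.9 eV, is larger than the gap from the HOMO of partner B to the LUMO of partner A at B3LYP-D3(BJ)/def2-SVP, 5.1 eV.

How high is the climb? Before you answer, fix the terms: the level is ωB97M-V/def2-TZVP//B3LYP-D3(BJ)/def2-SVP in the gas phase and the energies are given in electronic energy, unless something else is named; a barrier is counted from the separated molecules. The calculation arrives at a barrier of 12.4 kcal/mol in electronic energy above the separated molecules at ωB97M-V/def2-TZVP//B3LYP-D3(BJ)/def2-SVP in the gas phase. What does it cost to bend each partner into shape? The electronic distortion energy of partner B at B3LYP-D3(BJ)/def2-SVP in the gas phase, 8.1 kcal/mol, is smaller than that of partner A, 13.1 kcal/mol. Now bring in the attraction between the bent partners: the 13.1 kcal/mol of electronic energy to distort partner A, the 8.1 kcal/mol of electronic energy to distort partner B and the electronic interaction energy of -14.2 kcal/mol between them add up to the barrier of 7.0 kcal/mol in electronic energy above the separated molecules at B3LYP-D3(BJ)/def2-SVP in the gas phase. And where does the step end, once the ring is closed? It ends at a reaction energy of -51.0 kcal/mol in electronic energy between the separate, relaxed molecules of the two sides at ωB97M-V/def2-TZVP//B3LYP-D3(BJ)/def2-SVP in the gas phase.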